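`OC[c:5]1[n:1][n:10][cH:9][n:2][n:3]1.C[C:8]#[CH:11]`

When a hydroxymethyl group takes the place of the bromo group on C5, what happens to the barrier? Let us put the reaction on the board: `OC[c:5]1[n:1][n:10][cH:9][n:2][n:3]1.C[C:8]#[CH:11]>>C[C:8]1=[CH:11][C@H:9]2[N:10]=[N:1][C@:5]1(CO)[N:3]=[N:2]2`. This is the hydroxymethyl member, with the ring `OC[c:5]1[n:1][n:10][cH:9][n:2][n:3]1` and the alkyne `[CH:11]#[C:8]C`. The ring has six atoms, four of them nitrogen. We read the drawing atom by atom. C8 of the alkyne bonds to C5 and C11 bonds to C9, and these are the two bonds that form, C5-C8 and C9-C11. C8-C11 goes from a triple to a double bond. N3-N2 and N1-N10 rise to a double bond, and C5-N3, C5-N1, N2-C9 and N10-C9 drop to a single bond.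

The bromo member starts from `Br[c:5]1[n:1][n:10][cH:9][n:2][n:3]1` and meets the same alkyne. One group differs, and it sits on C5 itself, an atom that gains a bond. C9, the other ring carbon that gains a bond, stands opposite it in the ring. We write three questions on the board. How does the barrier respond? At the transition state, what happens at C5-C8, the new bond at the carbon that carries the group, and what happens at C9-C11? And what charge sits on C5?

We start with the energies. Unless something else is named, an energy here is an electronic energy at ωB97M-V/def2-TZVP on geometries from B3LYP-D3(BJ)/def2-SVP in the gas phase and a barrier is counted from the separated molecules. Between the two members, going from the bromo member to the hydroxymethyl member lowers the barrier in electronic energy above the separated molecules at ωB97M-V/def2-TZVP//B3LYP-D3(BJ)/def2-SVP in the gas phase by 1.5 kcal/mol, from 18.0 kcal/mol to 16.5 kcal/mol.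

Now we put the two transition states side by side. Bond orders are Wiberg bond orders in the IAO basis and charges are IAO charges, at B3LYP-D3(BJ)/def2-SVP. As for the place on the path, the transition state is early in both members. Our marker goes to C5-C8, and then to C9-C11. How far has each bond come in the two members, and what do the charges on C9, C8 and C11 look like? The two members are about the same in the share of its change in bond order that C5-C8 has made, the share of its change in bond order that C9-C11 has made, the charge on C9, the charge on C8 and the charge on C11, all at the transition state. Within the bromo member, which of the two new bonds has come further? C9-C11 is further along than C5-C8 at the transition state of the bromo member.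

Back to C5, the carbon that carries the group. What charge does it hold in each member? The charge on C5 at the transition state of the hydroxymethyl member, 0.16 e, is more positive than that at the transition state of the bromo member, 0.08 e. Where does the step end for each member? The reaction energy in electronic energy between the separate, relaxed molecules of the two sides at ωB97M-V/def2-TZVP//B3LYP-D3(BJ)/def2-SVP in the gas phase for the bromo member, -40.1 kcal/mol, and that for the hydroxymethyl member, -40.6 kcal/mol, are about the same. And the two barriers at a second level? The barrier in electronic energy above the separated molecules at B3LYP-D3(BJ)/def2-SVP in the gas phase for the hydroxymethyl member, 10.9 kcal/mol, is lower than that for the bromo member, 13.3 kcal/mol.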